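We put the step on the board as drawn: `[H]/[N:7]=[CH:5]/OCC#N>>N#CC[O+]=[C-:5][NH2:7]`. Which atom of the imine end, the carbon between nitrogen and oxygen, its hydrogen or the nitrogen, changes its charge most toward the negative on the way to the transition state?

The molecule is a formimidate: an imine carbon bears one hydrogen and an oxygen, and the oxygen continues into a methylene group and a cyano group. The product is drawn with an amino group on a carbon that has no hydrogen. C5-H5 breaks and N7-H5 forms, through a ring of three atoms.

Atom by atom, the IAO charge, at B3LYP-D3(BJ)/def2-SVP, in e at the reactant end of the path, then at the transition state, then at the product end: C5 0.22, 0.05, 0.02; H5 0.13, 0.25, 0.23; N7 -0.49, -0.48, -0.41.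

C5 is the carbon that sits between the imine nitrogen and the ether oxygen, and on the way to the transition state C5 has become more negative by 0.17 e: the largest such shift among the named atoms. H5 is the hydrogen that this carbon holds in the reactant and that the amino group holds in the product, and on the way to the transition state H5 has become more positive by 0.12 e: the largest such shift among the named atoms. Most of the shift in charge on the named atoms is done by the transition state.

The Wiberg bond orders (IAO basis, at B3LYP-D3(BJ)/def2-SVP) of the bonds that change, again at the reactant end of the path, the transition state and the product end: N7-H5 0.04, 0.40, 0.88; C5-H5 0.91, 0.51, 0.06; N7-C5 1.89, 1.49, 1.50. The bond from C5 to oxygen also changes, from single to double as drawn, but its Wiberg orders are not listed here.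

For the two bonds to the travelling hydrogen, C5-H5 and N7-H5, we read that the bonds that form or break have come about equally far at the transition state: between 43% and 47% of their change in bond order. Added up over the listed changing bonds that end at one atom, the Wiberg orders at the reactant end of the path, at the transition state and at the product end come to: C5 (C5-H5 and N7-C5): 2.80, 2.00, 1.56, at the transition state neither lowest nor highest by as much as 0.10; H5 (N7-H5 and C5-H5): 0.95, 0.91, 0.94, the same within 0.10 at all three.

For this hop of hydrogen from carbon to the neighbouring nitrogen the calculation gives a barrier of 81.0 kcal/mol in electronic energy above the minimum at the reactant end of the path at ωB97M-V/def2-TZVP//B3LYP-D3(BJ)/def2-SVP in the gas phase.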